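`C[N:6]([CH:3]=[O:4])[CH:9](C)C`

Study note on the ring of reacting atoms: at the saddle point it has four atoms, C9, N6, C3 and O4, in `C[N:6]([CH:3]=[O:4])[CH:9](C)C>>C/[N:6]=[CH:3]/[O:4][CH:9](C)C`. A carbon-oxygen bond forms, a carbon-nitrogen bond breaks, a carbon-nitrogen single bond becomes a double bond and a carbon-oxygen double bond becomes a single bond: this pattern the step shares with the other members of its class, steps that start from one molecule, all from two public data sets, all recomputed at one level. For the class it counts which bonds change and which of them share an atom, nothing else in the molecule; no member has more than 10 non-hydrogen atoms.

The reactant `C[CH:9](C)[N:6](C)[CH:3]=[O:4]` is a formamide. N6 has three carbon neighbours: a methyl group, the formyl carbon C3 and C9. C3 bears one hydrogen and a double bond to O4. C9 bears one hydrogen and two methyl groups, which makes the substituent on N6 an isopropyl group. Neither structure is drawn with a formal charge, and reactant and product are isomers. Read along the drawing, the four reacting atoms form an open chain: C9 is joined to N6, N6 to C3 and C3 to O4, with O4 and C9 unbonded at the two ends. C9-N6 breaks and C9-O4 forms in the same step. N6-C3 rises to a double bond and C3-O4 drops to a single bond. The product `C/[N:6]=[CH:3]/[O:4][CH:9](C)C` is an imidate, and what is new in it is the isopropyl group on O4 and the double bond between C3 and N6. C3 now bears its hydrogen, N6 and O4, N6 bears the methyl group and C3, and O4 bears C3 and C9.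

In this class one molecule passes through the saddle point; level, geometries and harmonic frequencies: B3LYP-D3(BJ)/def2-SVP, gas phase; both barriers count from the minimum at the reactant end of the path. No vibration is ever at rest; what all of them keep at absolute zero is the zero-point energy, and its change enters the barrier. This step has an electronic barrier of 68.2 kcal/mol; with zero-point energy it stands at 65.3 kcal/mol: a correction of -2.9 kcal/mol. Among 111 steps of this class the correction runs from -2.8 kcal/mol to -1.6 kcal/mol in four cases of five, with -2.5 kcal/mol as its median; the step told here lies under that range. Taking 2.5 kcal/mol off the electronic barrier of each of these steps gave the one with zero-point energy to within 0.9 kcal/mol in at least four cases in five: the margin to keep. Here: 68.2 kcal/mol less 2.5 kcal/mol leaves 65.7 kcal/mol, against 65.3 kcal/mol computed: 0.4 kcal/mol apart, inside the margin; the margin is the longer of that range's two sides from the median, so a step beyond the end nearer the median can still lie inside it.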